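`O=[CH:7][C:5]1([CH:6]=O)CC1`

Let us put the bonds on the board. C7-H6 forms, C6-H6 breaks, and C5-C7 breaks. The molecule is `O=[CH:7][C:5]1([CH:6]=O)CC1`: a three-membered carbon ring in which C5 carries two aldehyde groups, one at C6 and one at C7. H6 is the aldehyde hydrogen on C6. On the product side we draw `O=[CH2:7]` beside `O=[C:6]=[C:5]1CC1`, so C7 goes off with its oxygen, its own hydrogen and H6, while C6 keeps its oxygen and C6-C5 rises to a double bond.

The reacting atoms are C5, C6, C7 and H6, and at the saddle point they close a ring of four atoms. Both carbons that exchange H6 are carbonyl carbons, and both hang on the same ring carbon. That leaves us with questions. Where does H6 sit between C6 and C7 at the saddle point? How far has the carbon-carbon bond to C7 given way there? What does H6 carry as charge?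

The data set of Grambow, Pattanaik and Green gives the saddle point and the energies at B97-D3/def2-mSVP: electronic energies with zero-point energy in the gas phase, each side as the set optimised it, the molecules of a side together as one complex. Ours, at B3LYP-D3(BJ)/def2-SVP on the set's geometries, are the bond orders (Wiberg, IAO basis), the IAO charges and any energy named at that level. The set checked that the motion of the imaginary mode fits the bonds that change, and it reports no path followed down from the saddle point.

We take the geometry of the four-atom ring as our opening item, and the optimised saddle point has lengths of 1.27 Å for C7-H6 and 1.87 Å for C6-H6 and 1.61 Å for C5-C7 at the transition state. For scale we write beside these the reactant, with a C6-H6 distance of 1.12 Å in the reactant and a C5-C7 distance of 1.49 Å. The product side, for the new bond, has a C7-H6 distance of 1.11 Å in the products' complex.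

How far has each bond come in bond order? For the two bonds to hydrogen: C7-H6 has made 71% of its change in bond order at the transition state, and C6-H6 has made 81% of its change in bond order. For the carbon-carbon bond: C5-C7 has made 22% of its change in bond order. Setting that bond against the hydrogen transfer, at the transition state, C5-C7 is less advanced than C6-H6. And the bond that becomes the double bond of the second product? There we find a C6-C5 bond order of 1.18 at the transition state.

Now the charge question. On the hydrogen the charges are 0.09 e on H6 in the reactant and 0.00 e on H6 at the transition state. The carbon that gives it up has 0.25 e on C6 in the reactant and 0.46 e on C6 at the transition state. The carbon that receives it has 0.25 e on C7 in the reactant and 0.10 e on C7 at the transition state.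

Which side does the saddle point look like? On the whole, on average the three forming and breaking bonds stand at 58% of their change in bond order, and the transition state is central.

Only now the energies. How high is the climb? The calculation gives a barrier of 61.1 kcal/mol above the reactant. Comparing the two sides, we write down a 31.9 kcal/mol reaction energy. For the way back, there is a reverse barrier above the products' complex that comes to 29.2 kcal/mol.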